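`CCOC(=O)[C:3]1=[CH:6][C:4](=O)[C@@H:5]1[Si](C)(C)C>>CCOC(=O)/[C:3]([CH:6]=[C:4]=O)=[CH:5]\[Si](C)(C)C`

`COC[C:3]1=[CH:6][C:4](=O)[C@@H:5]1[Si](C)(C)C>>COC/[C:3]([CH:6]=[C:4]=O)=[CH:5]\[Si](C)(C)C`

One class holds both reactions shown: taken from left to right as drawn, either one is an electrocyclic ring opening of a cyclobutenone to a vinylketene.

The one change between the two structures is the group on C3: an ethoxycarbonyl group in the ethoxycarbonyl member, a methoxymethyl group in the methoxymethyl member. The ethoxycarbonyl member joins its group to C3 through the carbonyl carbon, the methoxymethyl member through a methylene carbon. On the left-hand side of each reaction stands a cyclobutenone, a four-membered ring with a trimethylsilyl group on one of its carbons. Its ring runs C3, C6, C4, C5 and back to C3, with a double bond between C3 and C6, the carbonyl on C4 and the trimethylsilyl group on C5. On the right-hand side stands an open chain: a ketene end at C4, then C6, then C3, and C5 as an alkene carbon on C3. The bond changes are the same in both members. C4-C5 breaks, and the ring is gone. C4-C6 rises to a double bond. C3-C5 rises to a double bond. C6-C3 drops to a single bond. The changed group sits on C3 on both sides, directly on an atom whose bonds change.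

Lower means further towards the negative; at 1.0 kcal/mol or less apart, two reaction energies are too close to call; what is compared throughout is the reaction energy at B3LYP-D3(BJ)/def2-SVP in the gas phase; a reaction energy is, for both members, the difference between the reactant and the product, each at its lowest located minimum, left-hand side subtracted from right-hand side; neither kind of energy has structures of its own: structures and harmonic frequencies are those of B3LYP-D3(BJ)/def2-SVP; a molecule's zero-point-corrected energy takes in, beside the electronic energy, the energy that its harmonic vibrations keep at absolute zero. The reaction energies in electronic energy are -7.2 kcal/mol (the ethoxycarbonyl member) and -3.8 kcal/mol (the methoxymethyl member); the ethoxycarbonyl member's reaction energy is the lower of the two, by 3.4 kcal/mol. In the zero-point-corrected energy the ethoxycarbonyl member shows a reaction energy of -7.9 kcal/mol, the methoxymethyl member one of -4.7 kcal/mol; the ethoxycarbonyl member's reaction energy is the lower of the two, by 3.2 kcal/mol. Subtracting the ethoxycarbonyl member's reaction energy from the methoxymethyl member's gives the energy of a formal exchange: the methoxymethyl member's reaction forwards, the ethoxycarbonyl member's backwards. The ethoxycarbonyl member's reaction energy shifts by -0.7 kcal/mol between electronic energy and the zero-point-corrected energy; the methoxymethyl member's shifts by -0.9 kcal/mol; the difference between the two changes by 0.2 kcal/mol, from +3.4 kcal/mol to +3.2 kcal/mol. The count for this class covers 275 pairs built from 256 reactions: one reaction energy shifts by 1.1 kcal/mol and a pair's difference by 0.2 kcal/mol (median sizes); in eight pairs out of ten the difference changes by 0.4 kcal/mol at most; of 198 pairs with a lower member in electronic energy, that member is still the lower in the zero-point-corrected energy in 193, the other one in none, and the call is too close in 5; this pair is one of the pairs counted for the class. If a further pair from the class is to be judged, the difference in the zero-point-corrected energy can be put equal to the one in electronic energy, a rule that is off by 0.4 kcal/mol or less eight times out of ten; in 193 of the 198 ranked pairs the lower member stays the same; for a single reaction energy the median shift is 1.1 kcal/mol: at least twice a difference's 0.2 kcal/mol; the accuracy of the harmonic treatment is not what these counts test. For this pair the rule is off by 0.2 kcal/mol, a miss within the 0.4 kcal/mol that covers eight pairs in ten; in electronic energy as in the zero-point-corrected energy, the lower reaction energy belongs to the ethoxycarbonyl member.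

How often such an estimate holds was counted on some computed cases of the class; for further cases it may hold less often.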